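Task: trace the reaction `CCC[C:9]#[N+:1][S-:6].COC(=O)[C:7]#[C:8]C(F)(F)F>>CCC[c:9]1[n:1][s:6][c:8](C(F)(F)F)[c:7]1C(=O)OC` along its path from the reactant end to the product end, and state where its transition state lies and what its barrier is.

Two bonds have to be made, C9-C7 and S6-C8, and no bond is broken outright as drawn. One partner, `CCC[C:9]#[N+:1][S-:6]`, is a chain of S6, N1 and C9, with a propyl group on C9, a triple bond between C9 and N1, a formal positive charge on N1 and a formal negative charge on S6. The other partner, `COC(=O)[C:7]#[C:8]C(F)(F)F`, has a triple bond between C7 and C8, with the ester group on C7 and the trifluoromethyl group on C8. These two carbons bear different groups, so the drawn product has to be read for which carbon takes which end: C7 joins C9, and C8 joins S6.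

The product `CCC[c:9]1[n:1][s:6][c:8](C(F)(F)F)[c:7]1C(=O)OC` holds a five-membered ring. Read around, the ring runs through C9, N1, S6, C8 and C7, and the ester group on C7 stands between the propyl-bearing C9 and the trifluoromethyl-bearing C8. C9-N1 and C7-C8, drawn triple in the reactants, stay on as ring bonds in the product, and N1 and S6 carry no formal charge there.

As drawn, from left to right, this step is a 1,3-dipolar cycloaddition of a nitrile sulfide to an alkyne.

Throughout, energies are given in electronic energy at B3LYP-D3(BJ)/def2-SVP in the gas phase, unless something else is named, and a barrier is counted from the complex of the two partners. The bond orders are of Wiberg's kind, in the IAO basis.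

Two atom pairs are the ones to watch along the path, C9 with C7 and S6 with C8. 3% into the stretch of the path in which the bonds change, the electronic energy at B3LYP-D3(BJ)/def2-SVP in the gas phase stands at 4.5 kcal/mol above the complex of the two partners; C9-C7 is 3.02 Å long (bond order 0.03), S6-C8 is 2.82 Å long (0.12).

Where does the transition state lie? The transition state comes at 39% of the stretch of the path in which the bonds change.

How high is the barrier at that saddle point? The calculation gives a barrier of 7.9 kcal/mol in electronic energy above the complex of the two partners at B3LYP-D3(BJ)/def2-SVP in the gas phase, and beside it stands a barrier of 8.9 kcal/mol in electronic energy above the complex of the two partners at ωB97M-V/def2-TZVP//B3LYP-D3(BJ)/def2-SVP in the gas phase.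

How far have the two forming bonds come at the transition state? The two forming bonds have made 19% of their change in bond order at the transition state, on average: by that measure (under 40% early, over 60% late) it is early; where it lies on the way, in per cent of the stretch, is another measure.

Turn again to C9-C7 and S6-C8. 51% into the stretch of the path in which the bonds change, the electronic energy at B3LYP-D3(BJ)/def2-SVP in the gas phase stands at 5.9 kcal/mol above the complex of the two partners; C9-C7 is 2.32 Å long (bond order 0.31), S6-C8 is 2.34 Å long (0.47). The point at 51% of that stretch is not the path's end: its energy stands 83.1 kcal/mol above the minimum at the product end of the path. The step has a reaction energy in electronic energy between the minima at the two ends of the path at B3LYP-D3(BJ)/def2-SVP in the gas phase that comes to -77.2 kcal/mol. For steps of this kind the more reliable ωB97M-V/def2-TZVP puts the reaction energy about 8 kcal/mol lower than B3LYP-D3(BJ)/def2-SVP does, which would make it about -85 kcal/mol for this step.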